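As drawn in `CCC[C:7]#[N+:1][S-:2].CC(C)(C)[C:5]#[CH:9]>>CCC[c:7]1[n:1][s:2][c:5](C(C)(C)C)[cH:9]1`, a propyl group sits on C7, joined through its methylene end, and a tert-butyl group sits on C5, joined through a quaternary carbon that bears three methyl groups and no hydrogen. C9, the other alkyne carbon, carries a single hydrogen. The step drawn here, read from left to right, is a 1,3-dipolar cycloaddition of a nitrile sulfide to an alkyne.

In `CCC[C:7]#[N+:1][S-:2]` a three-atom unit runs from C7 through N1 to S2. C7 is triply bonded to N1, N1 bears a formal positive charge, and S2 bears a formal negative charge and is bonded to N1 alone. C7 and S2 are the two ends of this unit. The other reactant, `[CH:9]#[C:5]C(C)(C)C`, is a terminal alkyne, with C5 and C9 joined by a triple bond. Each reactant has two different ends, and two orientations of addition can be drawn; the step here pairs C7 with C9 and S2 with C5.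

Two bonds form. C7-C9 joins the carbon bearing the propyl group to the terminal carbon of the alkyne, and S2-C5 joins the sulfur to the carbon bearing the tert-butyl group. C7-N1 and C9-C5, each triple in its reactant, are drawn as ring bonds in the product. What is new in `CCC[c:7]1[cH:9][c:5](C(C)(C)C)[s:2][n:1]1` is a five-membered ring closed by C7-C9 and S2-C5, neutral as drawn, with no formal charge on N1 or S2; C9 keeps its hydrogen as the one ring position that bears one.

Both barriers are electronic energies in the gas phase, counted from the separated molecules, on geometries from B3LYP-D3(BJ)/def2-SVP. This step's barrier is 12.6 kcal/mol at M06-2X/def2-TZVP and 11.1 kcal/mol at ωB97M-V/def2-TZVP: it moves by -1.5 kcal/mol. Over 322 steps of the class, computed alike, that change has a median of -1.8 kcal/mol; its middle eight tenths run from -2.5 kcal/mol to -1.2 kcal/mol: this step lies inside that span. The barrier at M06-2X/def2-TZVP with the class's median added came within 0.7 kcal/mol of the barrier at ωB97M-V/def2-TZVP in eight of ten or more of these steps: allow for as much on a next step of the class. For this step too the sum came within the allowance: 10.8 kcal/mol, 0.3 kcal/mol from its barrier at ωB97M-V/def2-TZVP; without the median added the miss is 1.5 kcal/mol; this step is itself among the 322 steps counted.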